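Let us start with what is drawn on the board. One molecule is `O[C:8](O)=[CH2:7]`: a carbon-carbon double bond whose carbon C8 carries two hydroxyl groups, while C7 is a plain methylene end. The other is `N#C[CH2:3][CH3:6]`: a cyano group sits on C3, which also bears H3, and next to it stands the methyl carbon C6, which bears H6. On the product side we have `N#C[CH:3]=[CH2:6]` and `O[CH:8](O)[CH3:7]`. Reading the two sides against each other, two bonds form and two bonds break. C8-H3 forms and C7-H6 forms. H3-C3 breaks and H6-C6 breaks. C3-C6 rises to a double bond, and C8-C7 drops to a single bond. The skeletons stay apart; only two hydrogens cross. At the transition state the reacting atoms form a ring of six atoms.

What would somebody say who had only these drawings? The forecaster reasoned that the two hydroxyl groups push electron density onto C7, so that C7 would want to take up a proton. It reasoned that C8 would then become a cation-like centre steadied by the two oxygens. The forecaster thought the cyano group would steady negative charge on the other skeleton. From this it expected C7 to pull H6 off C6 at the start, and it expected H3 to leave C3 afterwards like a hydride toward C8. The forecaster pictured a path in two stages, with no intermediate between them. The forecaster judged the two sides to be close in stability, and it concluded that the transition state should be central. For the barrier, the forecaster argued that weakening two strong bonds to hydrogen at once should cost much, and that the spread of charge should bring the cost down again.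

Now we walk the path from the reactant end. We need our conventions on the board: the level is B3LYP-D3(BJ)/def2-SVP in the gas phase and the energies are given in electronic energy, unless something else is named; a barrier is counted from the complex of the two partners. For the bonds, the bond orders are of Wiberg's kind, in the IAO basis and the charges are IAO charges. Our opening stop is on the climb, and what we look at is where the two hydrogens stand between their old and new carbons: 24% into the stretch of the path in which the bonds change, the electronic energy at B3LYP-D3(BJ)/def2-SVP in the gas phase stands at 43.0 kcal/mol above the complex of the two partners; C8-H3 is 1.65 Å long (bond order 0.12), C7-H6 is 1.70 Å long (0.12), H3-C3 is 1.12 Å long (0.79), H6-C6 is 1.11 Å long (0.83).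

Next we ask where the top lies. In the calculation, the transition state comes at 46% of the stretch of the path in which the bonds change. On its position, the blind forecast that the transition state would be central holds: judged by how far the bond changes have come, the transition state is central. The climb itself comes out as a barrier of 59.5 kcal/mol in electronic energy above the complex of the two partners at B3LYP-D3(BJ)/def2-SVP in the gas phase. On the same geometries we also have a barrier of 65.5 kcal/mol in electronic energy above the complex of the two partners at ωB97M-V/def2-TZVP//B3LYP-D3(BJ)/def2-SVP in the gas phase. As to the height, the blind forecast of 38.0 kcal/mol for the barrier in electronic energy above the complex of the two partners at B3LYP-D3(BJ)/def2-SVP in the gas phase came out 21.5 kcal/mol too low.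

How do the four bonds to hydrogen share the work? For the two that are given up, along the path H3-C3 and H6-C6 change together. The blind forecast that C7-H6 would change before C8-H3 along the path stays open: the calculation does not settle it. And for the form of the path as a whole, the forecast that the path would run in two stages does not hold: the path runs in one stage.

We finish beyond the top, on the product side, looking once more at the same two hydrogens and their four carbons: 75% into the stretch of the path in which the bonds change, the electronic energy at B3LYP-D3(BJ)/def2-SVP in the gas phase stands at 39.7 kcal/mol above the complex of the two partners; C8-H3 is 1.09 Å long (bond order 0.82), C7-H6 is 1.11 Å long (0.86), H3-C3 is 1.68 Å long (0.10), H6-C6 is 1.75 Å long (0.10).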